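`C[C:3](C)=[CH:8][CH2:9][O:4][S@:6](=O)c1ccccc1>>C[C:3](C)([CH:8]=[CH2:9])[S:6](=O)(c1ccccc1)=[O:4]`

`C[C:3](C)=[CH:8][CH2:9][O:4][S@:6](=O)C1CC1>>C[C:3](C)([CH:8]=[CH2:9])[S:6](=O)(C1CC1)=[O:4]`

Each of the two reactions drawn here, read from left to right, is a [2,3] rearrangement of an allyl sulfinate to an allyl sulfone.

The two structures differ at one place: the phenyl member has a phenyl ring on S6 where the cyclopropyl member has a cyclopropyl ring, each attached through one ring carbon. That group sits directly on S6, an atom that gains a bond, and none of its own bonds changes in the drawing. The rest of each drawing is common to both members. Each reactant is a sulfinate ester: S6 bears the group, a doubly bonded oxygen that carries no label, and O4. O4 is joined to the methylene carbon C9, C9 to C8, and C8 by a double bond to C3, which bears two methyl groups. In both members, C3-S6 forms and C9-O4 breaks. Along the chain of five atoms S6, O4, C9, C8 and C3, C3-C8 drops to a single bond, C8-C9 rises to a double bond, and O4-S6 rises to a double bond. Each product is a sulfone: S6 carries two doubly bonded oxygens, one of them O4, along with the group and C3. C3 is a quaternary carbon bearing its two methyl groups and a vinyl group made of C8 and C9.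

Electronic energy and the gas phase apply to every barrier here; at 1.0 kcal/mol or less a gap counts as too close to call; for either member a barrier is the height above the reactant at its lowest located minimum; the energies at both levels rest on the geometries optimised at B3LYP-D3(BJ)/def2-SVP.

At M06-2X/def2-TZVP one finds a barrier of 33.5 kcal/mol for the phenyl member and of 35.4 kcal/mol for the cyclopropyl member; between the two lies a gap of 1.9 kcal/mol, the phenyl member being the lower.

At ωB97M-V/def2-TZVP the calculation gives 31.9 kcal/mol for the phenyl member and 33.6 kcal/mol for the cyclopropyl member; between the two lies a gap of 1.7 kcal/mol, the phenyl member being the lower.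

The barriers move by -1.6 kcal/mol for the phenyl member and by -1.8 kcal/mol for the cyclopropyl member between M06-2X/def2-TZVP and ωB97M-V/def2-TZVP; the gap between the two, counted as the cyclopropyl member's barrier less the phenyl member's, changes from +1.9 kcal/mol to +1.7 kcal/mol, by 0.2 kcal/mol.

Over 69 counted pairs, made of 54 reactions of this class, a barrier's move has a median size of 1.3 kcal/mol, a gap's move one of 0.2 kcal/mol, and eight of ten gaps move by no more than 0.5 kcal/mol; of the 46 pairs whose gap is called at M06-2X/def2-TZVP, the order at ωB97M-V/def2-TZVP is the same in 40, the reverse in none and too close to call in 6; the class's count takes in this pair too.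

Where a further pair of the class comes in, the gap at M06-2X/def2-TZVP carries over to ωB97M-V/def2-TZVP as it is, within 0.5 kcal/mol in eight cases of ten; the barriers themselves move at least twice as far: 1.3 kcal/mol in the median against 0.2 kcal/mol; these numbers leave aside how near either level comes to the truth.

Here the gap moves by 0.2 kcal/mol, which is within the allowance of 0.5 kcal/mol; the order of the two holds, with the phenyl member the lower at M06-2X/def2-TZVP as at ωB97M-V/def2-TZVP.

How often such an estimate holds was counted on some computed cases of the class; for further cases it may hold less often.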